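`Fc1ccc([C:3]#[N+:1][O-:4])cc1.C[C:6](C)=[CH2:8]>>C[C:6]1(C)[O:4][N:1]=[C:3](c2ccc(F)cc2)[CH2:8]1`

`Fc1ccc([C:3]#[N+:1][O-:4])cc1.C[C:6](C=O)=[CH2:8]>>C[C@@:6]1(C=O)[O:4][N:1]=[C:3](c2ccc(F)cc2)[CH2:8]1`

As drawn, from left to right, either reaction is a 1,3-dipolar cycloaddition of a nitrile oxide to an alkene.

The single change between the two structures sits on C6 of the alkene: in the methyl member C6 bears two methyl groups, and in the formyl member a formyl group replaces one of them. Everything else is shared. The nitrile oxide has a para-fluorophenyl ring on its carbon C3. C3 is triply bonded to N1, and N1, with a formal positive charge, is bonded to O4, with a formal negative charge. The alkene has the double bond C8-C6, with C8 an unsubstituted methylene end and C6 the end that bears two substituents. Two bonds form in each reaction: C3-C8 joins the nitrile oxide carbon to the methylene end, and O4-C6 joins the oxygen to the substituted end. No bond is drawn as breaking. C8-C6 drops to a single bond, and C3-N1, triple in the reactant, is drawn double in the product. The varied group stands directly on C6, an atom that gains a bond, and the atoms of the group take part in neither new bond. Each product is a neutral five-membered ring of C6, O4, N1, C3 and C8, with the para-fluorophenyl ring on C3. The product of the methyl member has two methyl groups on C6. The product of the formyl member has a methyl group and a formyl group there, and C6 is a stereocentre, drawn in one configuration.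

The numbers compared are electronic energies in the gas phase; a barrier means, for both members, the height above the separated molecules; both levels use one set of geometries, optimised at B3LYP-D3(BJ)/def2-SVP; gaps of 1.0 kcal/mol or less are left uncalled.

For the methyl member the barrier at B3LYP/def2-SVP is 15.2 kcal/mol, for the formyl member it is 14.4 kcal/mol; with 0.8 kcal/mol between the two, the barriers are too close to call.

The barriers at B3LYP-D3(BJ)/def2-SVP are 8.2 kcal/mol for the methyl member and 7.0 kcal/mol for the formyl member: the formyl member has the lower barrier, by 1.2 kcal/mol.

The barriers move by -7.0 kcal/mol for the methyl member and by -7.4 kcal/mol for the formyl member between B3LYP/def2-SVP and B3LYP-D3(BJ)/def2-SVP: the gap (the formyl member's barrier less the methyl member's) goes from -0.8 kcal/mol to -1.2 kcal/mol and so moves by 0.4 kcal/mol.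

For the 781 pairs counted in this class, which 884 reactions make up, a barrier's move has a median size of 7.6 kcal/mol, a gap's move one of 0.5 kcal/mol, and eight of ten gaps move by no more than 1.2 kcal/mol; the order that is called at B3LYP/def2-SVP, in 420 pairs, stands at B3LYP-D3(BJ)/def2-SVP in 353, is turned round in 8 and is too close to call in 59; this pair is one of those counted.

When a further pair of the class is taken up, the gap at B3LYP/def2-SVP carries over to B3LYP-D3(BJ)/def2-SVP as it is, within 1.2 kcal/mol in eight cases of ten; the barriers themselves move at least twice as far: 7.6 kcal/mol in the median against 0.5 kcal/mol; these numbers are on the change of level alone, not on how true either level is.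

This pair's own move of the gap, 0.4 kcal/mol, lies within the 1.2 kcal/mol that covers eight cases of ten; the order of the two is too close to call at B3LYP/def2-SVP and called at B3LYP-D3(BJ)/def2-SVP, with the formyl member the lower.

How often such an estimate holds was counted on some computed cases of the class; for further cases it may hold less often.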